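`C[C@@H:2]1[CH:8]=[C:6](Cl)[CH2:1][S:7]1(=O)=O>>C/[CH:2]=[CH:8]/[C:6](Cl)=[CH2:1].O=[S:7]=O`

`C[C@H:2]1[CH:8]=[C:6](C2CCC2)[CH2:1][S:7]1(=O)=O>>C/[CH:2]=[CH:8]/[C:6](C1CCC1)=[CH2:1].O=[S:7]=O`

The two reactions drawn here belong to one class: read from left to right, each is a cheletropic loss of sulfur dioxide from a 3-sulfolene to a diene.

The single change: the chloro member has a chlorine atom on C6, where the cyclobutyl member has a cyclobutyl ring, attached through one of its ring carbons. Each reactant is a five-membered ring of one sulfur and four carbons. Going round it: S7, C1, C6, C8, C2, and back to S7. S7 carries two oxygens, C1 is a methylene, C8 has one hydrogen, and C2 has one hydrogen and a methyl group. The ring's double bond is C8-C6.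

As drawn, the same bonds change in both members. C2-S7 breaks and C1-S7 breaks, and no new bond between separate atoms forms. Within the carbon chain, C2-C8 rises to a double bond, C6-C1 rises to a double bond, and C8-C6 drops to a single bond.

The varied group sits on C6, an atom that breaks no bond to a neighbour. C6 is bonded directly to C1, one of the two carbons that part from S7. The products are sulfur dioxide and an open-chain diene, with the varied group on inner carbon C6 and the methyl group on terminal carbon C2.

The geometries come from B3LYP-D3(BJ)/def2-SVP for both levels; at 1.0 kcal/mol or less a gap counts as too close to call; the zero of both barriers is the reactant at its lowest located minimum; the numbers compared are electronic energies in the gas phase.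

At B3LYP/def2-SVP, the chloro member has a barrier of 18.4 kcal/mol and the cyclobutyl member one of 19.9 kcal/mol; the gap is 1.5 kcal/mol, and the lower barrier is the chloro member's.

The chloro member comes to a barrier of 19.2 kcal/mol at B3LYP-D3(BJ)/def2-SVP, the cyclobutyl member to one of 19.7 kcal/mol: 0.5 kcal/mol apart, and so too close to call.

The chloro member's barrier moves by +0.8 kcal/mol from B3LYP/def2-SVP to B3LYP-D3(BJ)/def2-SVP, the cyclobutyl member's by -0.2 kcal/mol: the gap (the cyclobutyl member's barrier less the chloro member's) goes from +1.5 kcal/mol to +0.5 kcal/mol and so moves by 1.0 kcal/mol.

For the 438 pairs counted in this class, which 294 reactions make up, 0.6 kcal/mol is the median size of a barrier's move and 0.5 kcal/mol that of a gap's; eight of ten gaps move by 1.1 kcal/mol or less; taken over the 287 pairs whose gap is called at B3LYP/def2-SVP: the same order at B3LYP-D3(BJ)/def2-SVP in 233, the other order in none, too close to call in 54; the class's count takes in this pair too.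

Where a further pair of the class comes in, the estimate of the gap at B3LYP-D3(BJ)/def2-SVP is the gap at B3LYP/def2-SVP, to within 1.1 kcal/mol in eight cases of ten; a single barrier moves further, though by less than twice as much: 0.6 kcal/mol in the median against 0.5 kcal/mol; none of these numbers says how accurate either level is.

For this pair the gap's move is 1.0 kcal/mol: within the 1.1 kcal/mol that covers eight cases of ten; the order of the two is called at B3LYP/def2-SVP and too close to call at B3LYP-D3(BJ)/def2-SVP.

How often such an estimate holds was counted on some computed cases of the class; for further cases it may hold less often.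

B3LYP-D3(BJ)/def2-SVP puts the barriers too low: on the same geometries ωB97M-V/def2-TZVP gives 32.4 kcal/mol for the chloro member and 34.5 kcal/mol for the cyclobutyl member. By those values the chloro member has the lower barrier.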